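Which bonds change in the step `Clc1ccc[c:8]([S@@+:4]([CH2-:2])[CH2:5][CH3:9])c1>>Clc1ccc[c:8]([S:4][CH3:2])c1.[CH2:5]=[CH2:9]`, and what barrier does the calculation find for it?

The reactant `[CH2-:2][S@@+:4]([CH2:5][CH3:9])[c:8]1cccc(Cl)c1` has a sulfur atom, S4, with a formal positive charge and three carbon groups: the methylene carbon C2, which bears a formal negative charge; an ethyl group joined through C5, whose methyl carbon C9 carries H9; and a meta-chlorophenyl ring joined through C8. The three groups on S4 are all different, and the drawing gives S4 a defined configuration. As drawn, from left to right, this step is an alpha',beta elimination of a free sulfonium ylide over five centres, the ylide carbon taking the beta hydrogen, giving an alkene and a sulfide.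

Here the ylide carbon is C2, and the beta hydrogen is H9 on C9. C2 and C5 are both bonded to S4, and C9 is bonded to C5, so the reacting atoms are C2, S4, C5, C9 and H9. One bond forms and two break: H9-C2 forms, while H9-C9 and C5-S4 break. C9-C5 rises to a double bond in ethene, `[CH2:5]=[CH2:9]`, where C5 and C9 each bear two hydrogens. The other product, `[CH3:2][S:4][c:8]1cccc(Cl)c1`, is a neutral sulfide: C2 now bears three hydrogens, the former H9 among them, and S4 has lost its formal charge and holds C2 and C8.

B3LYP-D3(BJ)/def2-SVP for energies, geometries and harmonic frequencies alike, an ideal gas at 298.15 K and 1 atm; in this class one molecule passes through the saddle point, and barriers count from the reactant at its lowest located minimum. Zero-point energy, thermal enthalpy and entropy all change on the way up; the first two changes, and minus the temperature times the third, make the electronic barrier a free energy of activation. This step shows 12.3 kcal/mol as electronic barrier and 10.3 kcal/mol in free energy, hence a correction of -2.0 kcal/mol. Four in five corrections among 62 counted steps of this class fall between -2.4 kcal/mol and -1.3 kcal/mol; the median is -1.9 kcal/mol; the step told here lies inside that range. On a further step of the class take 1.9 kcal/mol off the electronic barrier and keep a margin of 0.6 kcal/mol: that held in at least four of five counted steps. The rule's answer for this step is 10.4 kcal/mol, the calculated barrier 10.3 kcal/mol; they part by 0.1 kcal/mol: inside the margin. This step's electronic barrier is better taken from ωB97M-V/def2-TZVP, which on the same geometries gives 20.7 kcal/mol.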